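Which bonds have to break in `COC(=O)[C@@H]1C[C@@H:2]2[N:7]=[N:1][C@H:5]1[CH:8]=[N:9]2>>COC(=O)[C@@H]1C[CH:2]=[N:9][CH:8]=[CH:5]1.[N:1]#[N:7]`, and which ones are new on the right?

The step drawn here, read from left to right, is a retro-Diels-Alder loss of dinitrogen from the bicyclic adduct of an azine and an alkene.

C5-N1 and N7-C2 are the two bonds that break. Both belong to the same unit: N1 and N7 are joined to each other by a double bond on the left, and on the right they make up the separate molecule `[N:1]#[N:7]`, where N1-N7 rises to a triple bond.

The left side is a single bicyclic molecule, `COC(=O)[C@@H]1C[C@H:2]2[N:9]=[CH:8][C@@H:5]1[N:1]=[N:7]2`, with C2 and C5 as its bridgeheads. Three two-atom bridges link these atoms: N7 with N1, N9 with C8, and an unlabelled methylene carbon with an unlabelled carbon that carries the methyl ester group. The methylene carbon is bonded to C2, and the ester-bearing carbon to C5. Any two of the bridges, with C2 and C5, close a six-membered ring. Each of C2, C5 and C8 carries one hydrogen.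

The other molecule on the right, `COC(=O)[C@H]1[CH:5]=[CH:8][N:9]=[CH:2]C1`, is a six-membered ring of five carbons and one nitrogen, N9. In it, C2-N9 rises to a double bond, C5-C8 rises to a double bond, and N9-C8 drops to a single bond. No bond on the right joins two atoms that were unbonded on the left.

One set of geometries, optimised at B3LYP-D3(BJ)/def2-SVP, serves both levels; electronic energies in the gas phase are used throughout; each reaction energy is taken between the separate, relaxed molecules of the two sides. This step's reaction energy is -35.5 kcal/mol at B3LYP/def2-SVP and -30.5 kcal/mol at B3LYP-D3(BJ)/def2-SVP; the shift is +5.0 kcal/mol. Among the 538 steps counted for this class, shifts run from +4.8 kcal/mol to +5.9 kcal/mol in eight cases of ten, with a median of +5.4 kcal/mol; among those counted, this step lies inside that span. With a further step of this class in hand, add 5.4 kcal/mol to its reaction energy at B3LYP/def2-SVP to estimate the one at B3LYP-D3(BJ)/def2-SVP, give or take 0.6 kcal/mol (how far that span reaches from its median); it is the shift's spread that the margin measures: how near either level comes to the true value is another matter. For this step the rule yields -35.5 kcal/mol plus 5.4 kcal/mol, that is -30.1 kcal/mol; the calculation at B3LYP-D3(BJ)/def2-SVP has -30.5 kcal/mol; the difference, 0.4 kcal/mol, is inside the margin.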